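On the board we write the first reaction, `[H]/N=[C:3](/N)[C:7](=C)[CH:11]=[O:12]>>[H]/N=[C:3](/N)[O:12][CH:11]=[C:7]=C`, and then the second reaction, `[H]/N=[C:6]1/CCC[CH2:4][O:8]1>>[H]/N=[CH:6]/CCC[CH:4]=[O:8]`.

We take the first reaction whole and read its left side atom by atom. C3 is the central carbon of an amidine group: it carries a doubly bonded imine nitrogen with its one hydrogen and a singly bonded amino nitrogen with two hydrogens. The third neighbour of C3 is C7. C7 is an alkene carbon, doubly bonded to an unlabelled methylene end and singly bonded to C11. C11 is an aldehyde carbon, with one hydrogen and a double bond to O12. What goes in, then, is one open-chain molecule of seven heavy atoms, with an amidine group and an aldehyde group sitting on the same alkene carbon.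

Now the right side. C3 keeps both nitrogens, but its third neighbour is now O12. So C3-C7 breaks and C3-O12 forms. O12 began as the end of a carbonyl group and now stands between C3 and C11, singly bonded to each. C11-O12 drops to a single bond, and C7-C11 rises to a double bond. The methylene end stays on C7. C7 now carries two double bonds, one to C11 and one to the methylene carbon, and that is an allene: three carbons in a row, with C7 in the middle. The aldehyde group has gone; what is there at the end that was not there at the start is the allene and an oxygen link from the amidine carbon to the chain. The reacting atoms form a ring of four atoms at the transition state: C3, C7, C11 and O12. We count the bonds to hydrogen next: one on the imine nitrogen, two on the amino nitrogen, two on the methylene end, one on C11, six in all. The right side carries the same six on the same atoms.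

What does the calculation give for carrying C3 from C7 to O12? All barriers here stand at ωB97M-V/def2-TZVP on geometries from B3LYP-D3(BJ)/def2-SVP in the gas phase; each barrier is counted from the minimum at the reactant end of the path. Zero-point and thermal terms come from a frequency calculation at B3LYP-D3(BJ)/def2-SVP, at 298.15 K. The first reaction's barrier in kcal/mol: electronic energy 84.6; with zero-point energy 80.7; enthalpy 81.2; free energy (harmonic, 1 atm) 80.4; free energy (low modes after Grimme, 1 M) 80.3.

The second reaction starts from a ring. Six atoms make it up: C6, three methylene carbons in a row, C4 and O8. C6 stands in the ring between O8 and the methylene carbons, and outside the ring it carries a doubly bonded imine nitrogen with one hydrogen. C4 is a ring carbon bonded to O8, and its two hydrogens are H4 and one other. What goes in is a cyclic imidate, one molecule again.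

On the right side the ring is gone. C6-O8 breaks, and the ring opens into a chain. C4-H4 breaks too and C6-H4 forms: H4 has crossed from C4 to C6. C4-O8 rises to a double bond. C4 and O8 now make an aldehyde group at one end of the chain, C6 with its nitrogen and H4 makes an imine at the other end, and the three methylene carbons lie between them. There are two chain ends where there was a ring, an aldehyde group where there was none, and a hydrogen on C6 where C6 had none. Again the reacting atoms form a ring of four atoms at the transition state, here C6, O8, C4 and H4. Counting on the left side, we find one bond to hydrogen on the imine nitrogen, two on each of the three methylene carbons and two on C4, nine in all. The right side also carries nine, with the bond to the former H4 now on C6.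

And what does the calculation give for opening the ring and moving H4? From electronic energy to free energy, the second reaction's barrier in kcal/mol reads 84.7 (electronic energy), 79.3 (zero-point energy added), 79.5 (enthalpy), 79.4 (free energy, harmonic, 1 atm), 79.3 (free energy, low modes after Grimme, 1 M).

Let us stand back and set the two drawings side by side. Each left side has seven heavy atoms: four carbons, two nitrogens and one oxygen in the first reaction, five carbons, one nitrogen and one oxygen in the second. Each holds an imine group with a hydrogen on its nitrogen, and in each the carbon of that group trades one neighbour for another: a carbon for an oxygen in the first reaction, an oxygen for a hydrogen in the second. The aldehyde group appears on opposite sides: the first reaction consumes one, the second makes one. The first reaction keeps an open chain from start to finish, while the second opens a ring. The alkene, the amino group and the allene belong to the first reaction alone. Each drawing has one molecule on the left and one on the right. Moving the standard state from 1 atm to 1 M leaves both free-energy barriers as they are: in each reaction one species goes in and one saddle point comes out. Apart from the standard state, the last step moves the first reaction's barrier by -0.1 and the second's by -0.1 kcal/mol: the low modes' treatment after Grimme.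

Back on the board, we read the rings of reacting atoms once more: carbon, carbon, carbon and oxygen in the first reaction, carbon, oxygen, carbon and hydrogen in the second. Now the allene-forming shift beside the ring opening: one or more of the bonds that form or break in the second reaction end at a hydrogen atom, in the first reaction none does; both start from one molecule and end as one; the two are paired because their electronic barriers lie within 5.0 kcal/mol, their heavy atoms within three, they share no molecule and are not of one class. The two barriers lie within 1.0 kcal/mol of each other at both ends of the series, in electronic energy and in free energy (low modes after Grimme, 1 M). Zero-point energy gives +1.5, the step to enthalpy +0.3, the step to free energy -0.7 and the last step 0.0 kcal/mol to the first reaction's barrier less the second's: in sum +1.1 kcal/mol, from -0.1 kcal/mol in electronic energy to +1.0 kcal/mol in free energy (low modes after Grimme, 1 M); a plus raises the first reaction's barrier against the second's. No other step moves the gap as far as zero-point energy does; that step leads in 74 of every 100 pairs of this kind (a hydrogen at the changing bonds in one reaction alone; both from one molecule to one) drawn as this one is, computed alike, in which one step leads at all; zero-point energy and the step to free energy pull against each other. Zero-point energy shifts the second reaction's barrier by -5.4 and the first reaction's by -3.9 kcal/mol; 1.5 kcal/mol lies between the two steps, and the lower one is the second reaction's.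

In the second reaction C4-H4 sits on the ring carbon bonded to O8. Above 2,500 cm-1 the first reaction has six modes in the reactant and six at the saddle point, the second nine and eight; in both the first count equals the number of bonds to hydrogen atoms; in the second reaction one bond to hydrogen breaks, C4-H4, and one such mode is missing at the saddle point; in the first reaction none breaks and none is missing. The drawn bonds to hydrogen come next, beside everything else: of the two zero-point steps the modes above 2,500 cm-1 give +0.1 in the first reaction and -4.2 kcal/mol in the second, 4.3 kcal/mol apart, the lower in the second reaction; all other modes together give -4.0 in the first and -1.2 kcal/mol in the second. Our pair has one hydrogen moving, in the second reaction, from one carbon to another: in this pair, as in 79 of 100 of its kind, the lower zero-point step is that of the reaction with a hydrogen among the atoms whose bonds form or break; here every pair of the kind is counted, whichever step leads, and only the two zero-point steps are compared. In the second reaction one stretch of a bond to hydrogen, a mode above 2,500 cm-1, is there in the reactant and not at the saddle point: that of the bond that breaks; its zero-point energy comes off the barrier; of the 4.3 kcal/mol that the modes above 2,500 cm-1 put between the two zero-point steps, all other modes together take back 2.8 kcal/mol.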